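In `COC(=O)C[C:7]#[N+:6][S-:1].C[C:9](C)=[N:4]CC#N>>COC(=O)C[C:7]1=[N:6][S:1][C:9](C)(C)[N:4]1CC#N`, which molecule gives electrons to which, and what happens to the bonds?

Let us begin with the frontier orbitals of the two molecules. Partner A is `COC(=O)C[C:7]#[N+:6][S-:1]`, which bears S1, N6 and C7, and partner B is `C[C:9](C)=[N:4]CC#N`, which bears N4 and C9. On the filled side, partner A has the HOMO of partner A at -5.8 eV at B3LYP-D3(BJ)/def2-SVP and partner B has the HOMO of partner B at -7.1 eV at B3LYP-D3(BJ)/def2-SVP. On the empty side, partner A has the LUMO of partner A at -0.6 eV at B3LYP-D3(BJ)/def2-SVP and partner B has the LUMO of partner B at -0.6 eV at B3LYP-D3(BJ)/def2-SVP. Pairing each filled orbital with the other molecule's empty one, the gap from the HOMO of partner A to the LUMO of partner B at B3LYP-D3(BJ)/def2-SVP, 5.2 eV, is smaller than the gap from the HOMO of partner B to the LUMO of partner A at B3LYP-D3(BJ)/def2-SVP, 6.5 eV.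

The step drawn here, read from left to right, is a 1,3-dipolar cycloaddition of a nitrile sulfide to an imine.

Now read the drawing. C7-N4 forms and S1-C9 forms. C7-N6 is a triple bond on the left and a double bond on the right, and N4-C9 drops to a single bond. The product holds a five-membered ring. C9 carries two methyl groups, N4 a methylene with the cyano group, and C7 a methylene with the ester group. How long are the new bonds at the transition state, how far has each come, and what does the change of shape cost each partner?

By bond order is meant the Wiberg bond order in the IAO basis, by charge the IAO charge, at B3LYP-D3(BJ)/def2-SVP. The optimised structure has 2.03 Å for C7-N4 and 2.82 Å for S1-C9 at the transition state. Alongside these lengths, the bond order of S1-C9 at the transition state, 0.22, is smaller than that of C7-N4, 0.33. For the two old multiple bonds, the transition state shows a bond order of 2.19 for C7-N6 at the transition state and a bond order of 1.61 for N4-C9. The two forming bonds have made 26% of their change in bond order on average, and this is an early transition state.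

Where do the electrons go at this point? In the calculation, partner B has given up 0.06 e of charge at the transition state, and partner A has taken up 0.06 e of charge at the transition state.

What does it cost to bend each partner into shape, and how high is the climb? Unless something else is named, an energy here is an electronic energy at ωB97M-V/def2-TZVP on geometries from B3LYP-D3(BJ)/def2-SVP in the gas phase and a barrier is counted from the separated molecules. For the bending, the electronic distortion energy of partner A at B3LYP-D3(BJ)/def2-SVP in the gas phase, 17.3 kcal/mol, is larger than that of partner B, 4.2 kcal/mol. Set against that cost is an electronic interaction energy of -25.7 kcal/mol between the two distorted partners at the transition state at B3LYP-D3(BJ)/def2-SVP in the gas phase. The step itself has a 2.4 kcal/mol barrier above the separated molecules, in electronic energy at ωB97M-V/def2-TZVP//B3LYP-D3(BJ)/def2-SVP in the gas phase. It ends with a reaction energy that comes to -49.2 kcal/mol between the separate, relaxed molecules of the two sides, in electronic energy at ωB97M-V/def2-TZVP//B3LYP-D3(BJ)/def2-SVP in the gas phase.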